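`COC(=O)[N-:9][N+:3](C)=[CH2:7].Fc1ccccc1[C:8]#[CH:6]>>COC(=O)[N:9]1[N:3](C)[CH2:7][CH:6]=[C:8]1c1ccccc1F`

`COC(=O)[N-:9][N+:3](C)=[CH2:7].N#CC[C:8]#[CH:6]>>COC(=O)[N:9]1[N:3](C)[CH2:7][CH:6]=[C:8]1CC#N`

The two reactions shown share their class: either one, taken from left to right as drawn, is a 1,3-dipolar cycloaddition of an azomethine imine to an alkyne.

The two structures differ in one group, the one on C8: a 2-fluorophenyl ring in the 2-fluorophenyl member, a cyanomethyl group in the cyanomethyl member. On the left-hand side of each reaction stand two molecules. One is the same in both members, an azomethine imine: N9 carries a methoxycarbonyl group and a formal negative charge, N3 carries a methyl group and a formal positive charge, and N3 is double-bonded to the methylene carbon C7. The other is a terminal alkyne, with C6 bearing a hydrogen and triply bonded to C8. The right-hand side of each reaction is one neutral molecule with a five-membered ring. That ring consists of N9, N3, C7, C6 and C8. Its new bonds are C7-C6 and N9-C8. The bond C7-N3 drops to a single bond, and C6-C8 drops from a triple to a double bond; both formal charges are gone. The changed group stands directly on C8, an atom whose bonds change, on both sides: on the alkyne carbon at the left, on the ring carbon bonded to N9 at the right. In the 2-fluorophenyl member, a ring carbon is bonded to C8 and the fluorine stands on the carbon next to it. In the cyanomethyl member, a methylene carbon is bonded to C8 and the cyano group stands on that carbon.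

Only the level changes; the reaction energies stay electronic and in the gas phase; reactants and products keep the structures optimised at B3LYP-D3(BJ)/def2-SVP, at whichever level their energy is computed; a difference of 1.0 kcal/mol or less is too close to call; above that, the lower reaction energy is the more negative or less positive one; for both members the reaction energy is taken between the separate, relaxed molecules of the two sides, right-hand side less left-hand side.

The 2-fluorophenyl member has a reaction energy of -63.0 kcal/mol at B3LYP-D3(BJ)/def2-SVP, the cyanomethyl member one of -72.5 kcal/mol; the two differ by 9.5 kcal/mol, with the cyanomethyl member the lower.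

The reaction energies at B3LYP-D3(BJ)/def2-TZVP are -53.6 kcal/mol (the 2-fluorophenyl member) and -63.4 kcal/mol (the cyanomethyl member): the cyanomethyl member is lower in reaction energy by 9.8 kcal/mol.

Run the cyanomethyl member's reaction forwards and the 2-fluorophenyl member's backwards, on paper: the energy of that exchange is the cyanomethyl member's reaction energy less the 2-fluorophenyl member's.

Between B3LYP-D3(BJ)/def2-SVP and B3LYP-D3(BJ)/def2-TZVP the shifts in reaction energy are +9.4 kcal/mol for the 2-fluorophenyl member, +9.1 kcal/mol for the cyanomethyl member; the difference was -9.5 kcal/mol and becomes -9.8 kcal/mol: a change of 0.3 kcal/mol.

In this class, where 263 pairs of 257 reactions are counted, the median shift of a reaction energy is 9.1 kcal/mol in size, the median change of a difference 0.4 kcal/mol; eight in ten differences change by 0.8 kcal/mol or less; ranking is possible at B3LYP-D3(BJ)/def2-SVP for 197 pairs: at B3LYP-D3(BJ)/def2-TZVP the ranking comes out the same in 189, opposite in none, too close to call in 8; the pairs counted for the class include this pair.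

If a further pair from the class is to be judged, the difference at B3LYP-D3(BJ)/def2-TZVP can be put equal to the one at B3LYP-D3(BJ)/def2-SVP, a rule that is off by 0.8 kcal/mol or less eight times out of ten; in 189 of the 197 ranked pairs the lower member stays the same; for a single reaction energy the median shift is 9.1 kcal/mol: at least twice a difference's 0.4 kcal/mol; the 0.8 kcal/mol reflects how the differences scatter, not how accurate either level is.

For this pair the rule is off by 0.3 kcal/mol, a miss within the 0.8 kcal/mol that covers eight pairs in ten; the ranking is the same both times: the cyanomethyl member lies lower at B3LYP-D3(BJ)/def2-SVP and at B3LYP-D3(BJ)/def2-TZVP.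

How often such an estimate holds was counted on some computed cases of the class; for further cases it may hold less often.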